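What has to be made and what has to be broken, label by label? You read that from this drawing: `C/[N+:1]([CH2-:8])=[CH:3]/C#N.CO[C:5](C)=[CH2:9]>>CO[C@@:5]1(C)[C@H:3](C#N)[N:1](C)[CH2:8][CH2:9]1`. The step drawn here, read from left to right, is a 1,3-dipolar cycloaddition of an azomethine ylide to an alkene. Take the new bonds: C3-C5 forms, and C8-C9 forms. And what is broken? Compare the two sides and you find no atom that leaves its partner, while N1-C3 and C5-C9 each drop to a single bond. What sits at each reacting atom? In the azomethine ylide, C8 is a methylene end with the negative formal charge, bonded to N1. N1 carries the positive formal charge and a methyl group, and a double bond joins it to C3. C3 bears one hydrogen and the cyano group. In the alkene, C9 is a methylene end, and C5 bears a methoxy group and a methyl group. Which ring do you get? The product has a five-membered ring running N1, C3, C5, C9, C8, with N1 neutral. You will see C3 and C5 drawn there as stereocentres. Every barrier here is an electronic energy at B3LYP-D3(BJ)/def2-SVP; a solvent model enters by single points alone, on the geometries optimised in the gas phase; every barrier is taken from the separated molecules. This step has a barrier of 2.6 kcal/mol in the gas phase and one of 4.2 kcal/mol in a conductor-like polarizable continuum model of toluene: the change of medium shifts the barrier by +1.6 kcal/mol. Looking at all 112 counted steps of this class, the shift of the barrier has +1.3 kcal/mol as its median and +1.0 kcal/mol to +1.9 kcal/mol as the span of eight in ten; this step belongs to those counted and lies within that span. For a further step that belongs to this class, the barrier in the gas phase plus 1.3 kcal/mol serves as the estimate of the one in the conductor-like model of toluene; the margin that goes with the estimate is 0.6 kcal/mol, the farthest that the span runs from its median; what the margin covers is the shift's spread among the counted steps, not a model's error. Worked through for this step, 2.6 kcal/mol plus 1.3 kcal/mol equals 3.9 kcal/mol; computed in the conductor-like model of toluene, the barrier is 4.2 kcal/mol, and that leaves 0.3 kcal/mol, inside the margin; with nothing added the gap would be 1.6 kcal/mol.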